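The reactant is an allyl vinyl sulfide whose vinyl carbon next to sulfur also carries a dimethoxymethyl group; the product is a thioketone with a butenyl chain and the same dimethoxymethyl group.

`COC(OC)[C:4]([S:8][CH2:1][CH:9]=[CH2:7])=[CH2:3]>>COC(OC)[C:4](=[S:8])[CH2:3][CH2:7][CH:9]=[CH2:1]`

As drawn, C3-C7 forms and S8-C1 breaks. The reacting atoms make up a ring of six atoms at the transition state, in a boat shape.

Atom by atom, the IAO charge, at B3LYP-D3(BJ)/def2-SVP, in e at the reactant end of the path, then at the transition state, then at the product end: C3 -0.32, -0.25, -0.25; C4 -0.12, -0.11, -0.04; S8 0.15, -0.06, -0.05; C1 -0.32, -0.25, -0.30; C9 -0.12, -0.13, -0.13; C7 -0.29, -0.24, -0.23.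

S8 is the sulfur that joins the allyl methylene group to the substituted vinyl carbon in the reactant and stands as the thiocarbonyl sulfur in the product. According to the computed charges, on the way to the transition state S8 has become more negative by 0.21 e: the largest such shift among the labelled atoms.

The Wiberg bond orders (IAO basis, at B3LYP-D3(BJ)/def2-SVP) of the bonds that change, again at the reactant end of the path, the transition state and the product end: C3-C7 0.00, 0.40, 0.99; S8-C1 0.98, 0.40, 0.01; C4-S8 1.05, 1.40, 1.87; C1-C9 1.04, 1.50, 1.97; C3-C4 1.88, 1.48, 1.03; C9-C7 1.96, 1.44, 1.03.

S8-C1 is the bond from sulfur to the allyl methylene carbon, and C3-C7 joins the terminal methylene carbon of the vinyl sulfide to the terminal carbon of the allyl group. In the calculation, among the bonds that form or break the one furthest along at the transition state is S8-C1, which breaks, at 60% of its change in bond order; the one least far along is C3-C7, which forms, at 40%.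

The synchronicity at the transition state is 0.80: it is counted only over the bonds that form or break (C3-C7 and S8-C1), not over those that only change their order, and 1 would mean that all of them have gone through the same share of their change in bond order.

The transition state has a single imaginary frequency of 375i cm-1; of the stretching of the two forming and breaking bonds in that mode C3-C7 makes up the largest share, 73%.

Two of the changing bonds end at the sulfur S8, one to the allyl methylene carbon and one to the carbon that bears the dimethoxymethyl group.

Reactant end of the path, transition state, product end: in that order, the sum of the Wiberg orders of the changing bonds that end at one atom: S8 (S8-C1 and C4-S8): 2.03, 1.80, 1.88, the transition state's neither the lowest nor the highest of the three by as much as 0.10.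

For this rearrangement of the allyl vinyl sulfide to the thioketone the calculation gives a barrier of 31.5 kcal/mol in electronic energy above the reactant at its lowest located minimum at ωB97M-V/def2-TZVP//B3LYP-D3(BJ)/def2-SVP in the gas phase.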